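I start with the drawing: `C[C:6](=[CH2:3])[C:4](c1ccc(Br)cc1)=[N+:5]=[N-:7]>>C[C:6]1=[C:4](c2ccc(Br)cc2)[N:5]=[N:7][CH2:3]1`. C4 carries the bromophenyl ring and the diazo unit, N5 and then the terminal N7. Next to C4 stands C6, which bears a methyl group and the methylene end C3. So C3 and N7 are the two ends of one open chain of five atoms. The two sides hold the same atoms, and nothing leaves. The C3-N7 bond forms, so a ring closes. C6-C4 rises to a double bond. C3-C6 drops to a single bond, and so does C4-N5. The product ring has five atoms, with the bromophenyl ring still on C4 and the methyl group still on C6.

The step drawn here, read from left to right, is a 1,5-electrocyclisation of a vinyldiazo compound to a 3H-pyrazole.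

Now my questions. How high is the barrier of this closure? Which number do I call the barrier? Does that number move when I change the kind of energy? From where do I count it? I fix a convention. The level is ωB97M-V/def2-TZVP//B3LYP-D3(BJ)/def2-SVP in the gas phase and the energies are given in electronic energy, unless something else is named; a barrier is counted from the reactant at its lowest located minimum.

I take the bare electronic energy. The closure has a 24.8 kcal/mol barrier at ωB97M-V/def2-TZVP//B3LYP-D3(BJ)/def2-SVP in the gas phase, in electronic energy, above the reactant at its lowest located minimum. Now I add the zero-point energy. The closure then has a 24.0 kcal/mol barrier at ωB97M-V/def2-TZVP//B3LYP-D3(BJ)/def2-SVP in the gas phase, in electronic energy with zero-point energy, above the reactant at its lowest located minimum. Next I write down a 23.4 kcal/mol barrier at ωB97M-V/def2-TZVP//B3LYP-D3(BJ)/def2-SVP in the gas phase, in enthalpy, above the reactant at its lowest located minimum.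

The quantity that enters a rate expression is the gap between the saddle point and the starting point of the count with thermal and entropic terms included. The calculation assigns a 25.0 kcal/mol barrier at ωB97M-V/def2-TZVP//B3LYP-D3(BJ)/def2-SVP in the gas phase, in free energy (harmonic, 1 atm), above the reactant at its lowest located minimum. Now the low modes get their own treatment. I note a 24.7 kcal/mol barrier at ωB97M-V/def2-TZVP//B3LYP-D3(BJ)/def2-SVP in the gas phase, in free energy (low modes after Grimme, 1 atm), above the reactant at its lowest located minimum. The standard state is the last thing to change. The harmonic route comes to a 25.0 kcal/mol barrier at ωB97M-V/def2-TZVP//B3LYP-D3(BJ)/def2-SVP in the gas phase, in free energy (harmonic, 1 M), above the reactant at its lowest located minimum. The low-mode route comes to a 24.7 kcal/mol barrier at ωB97M-V/def2-TZVP//B3LYP-D3(BJ)/def2-SVP in the gas phase, in free energy (low modes after Grimme, 1 M), above the reactant at its lowest located minimum.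

What about the zero? Up to here, every number starts from the reactant at its lowest located minimum. The path has a minimum at its reactant end, and I treat that as a second starting point. Counted from there, the closure has a 23.8 kcal/mol barrier at ωB97M-V/def2-TZVP//B3LYP-D3(BJ)/def2-SVP in the gas phase, in electronic energy, above the minimum at the reactant end of the path.

Where does the step lead? The closure has a reaction energy of -12.1 kcal/mol at B3LYP-D3(BJ)/def2-SVP in the gas phase, in electronic energy, between the minima at the two ends of the path. The step shows a reaction energy of -17.7 kcal/mol at ωB97M-V/def2-TZVP//B3LYP-D3(BJ)/def2-SVP in the gas phase, in electronic energy, between the minima at the two ends of the path.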